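Two small partners meet in this case, and the groups on and beside the reacting atoms can be read straight from the drawing: `[CH:4]#[N+:2][CH2-:3].CC(C)(C)C(=O)[CH:7]=[CH2:9]>>CC(C)(C)C(=O)[C@H:7]1[CH:4]=[N:2][CH2:3][CH2:9]1`. The first partner, `[CH:4]#[N+:2][CH2-:3]`, is a chain of three heavy atoms. C4 carries one hydrogen and is joined to N2 by a triple bond, N2 bears the formal positive charge, and C3, a methylene end, bears the formal negative charge. No substituent other than hydrogen stands on any of these atoms. The second partner, `CC(C)(C)C(=O)[CH:7]=[CH2:9]`, is a ketone with a terminal alkene. C9 is a methylene end; C7 carries one hydrogen and the carbonyl group. The carbonyl carbon in turn bears a tert-butyl group, so neither the carbonyl oxygen nor the tert-butyl group sits on a reacting atom, while the carbonyl carbon sits next to C7.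

The product, `CC(C)(C)C(=O)[C@H:7]1[CH:4]=[N:2][CH2:3][CH2:9]1`, shows what the step has to do. Its ring holds five atoms: C7, C4, N2, C3 and C9. Two bonds form: C4-C7 joins the hydrogen-bearing end of the chain to the carbon that carries the carbonyl group, and C3-C9 joins the two methylene ends. C7-C9 drops to a single bond, and the alkene is gone. The triple bond of the chain appears as a double bond in the ring, and the formal charges of the first partner are gone as well. The carbonyl group and the tert-butyl group appear unchanged on C7, which is now a stereocentre.

In the calculation the step passes through one transition state, in which the ketone's carbonyl group lies s-cis to the reacting C7-C9 double bond. How high does it stand? Energies are electronic, at B3LYP-D3(BJ)/def2-SVP; the barrier is counted from the complex of the two partners; each number in a solvent rests on single points at the gas-phase geometries and is set against the gas phase; 0.5 kcal/mol or less counts as about the same. The saddle point here is the one at which C4-C7 and C3-C9 are forming. For this step the calculation gives a barrier of 4.7 kcal/mol in the gas phase. C3 and C4 are the ends of the chain, and C7 and C9 are the ends of the alkene. In the conductor-like model acetonitrile lowers the barrier by 1.5 kcal/mol and toluene lowers it by 0.8 kcal/mol. In SMD acetonitrile lowers the barrier by 1.2 kcal/mol and toluene lowers it by 0.8 kcal/mol. The conductor-like model and SMD lie within 0.5 kcal/mol of each other in the barrier, for each solvent. By charge is meant the IAO charge. The labelled atoms are, as drawn, C4, N2 and C3 of the chain and C7 and C9 of the alkene; C4-C7 and C3-C9 are the new bonds at them, and C7-C9 drops to a single bond. Signs aside, the labelled atoms bear 0.12 e less charge at the transition state than at the reactant end of the path. Of every 100 steps computed alike whose labelled atoms bear over 0.10 e less charge, signs aside, at the transition state, acetonitrile in the conductor-like model lowers the barrier in 31, leaves it about the same in 36 and raises it in 33: this step is one of the 31 with the lower barrier; in SMD acetonitrile lowers this step's barrier.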